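The bonds to be made in `CC[C:1](=[C:2]=[O:9])[C:7](C)=[O:10].[CH2:3]=[O:4]>>CC[C:1]1=[C:7](C)[O:10][CH2:3][O:4][C:2]1=[O:9]` are O10-C3 and C2-O4, and no bond is broken. The step drawn here, read from left to right, is a [4+2] cycloaddition of an alpha-oxoketene with a carbonyl compound to a 1,3-dioxin-4-one. One reactant is `CC[C:1](=[C:2]=[O:9])[C:7](C)=[O:10]`. In it, C1 carries an ethyl group and a double bond to C2, the ketene carbon, which has a double bond to O9. C1 also bears an acetyl group, whose carbonyl carbon C7 carries a methyl group and a double bond to O10. The other reactant is formaldehyde, `[CH2:3]=[O:4]`, in which C3 bears two hydrogens and a double bond to O4. O10, C7, C1 and C2 are the four-atom component; C3 and O4 are the two-atom component. C7-C1 rises to a double bond. O10-C7 drops to a single bond, as do C1-C2 and C3-O4. The product `CC[C:1]1=[C:7](C)[O:10][CH2:3][O:4][C:2]1=[O:9]` contains a new six-membered ring of C1, C7, O10, C3, O4 and C2, in which C3 is a methylene carbon bonded to both O10 and O4, and C2 bears the exocyclic O9 and the ring atom O4.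

In this class two molecules meet at the saddle point; level, geometries and harmonic frequencies: B3LYP-D3(BJ)/def2-SVP, gas phase; both barriers count from the separated molecules. A barrier with zero-point energy is the electronic barrier plus the change in the energy that vibrations retain at absolute zero. In electronic energy the barrier is 2.4 kcal/mol, with zero-point energy 4.9 kcal/mol: this step's correction comes to +2.5 kcal/mol. 86 steps counted for the class: a median correction of +1.9 kcal/mol, four in five between +1.5 kcal/mol and +2.5 kcal/mol; this step's correction lies at the upper end of that range. To estimate a further step of this class, add 1.9 kcal/mol to its electronic barrier and expect to be within 0.6 kcal/mol, as for at least four in five counted steps. On this step the rule predicts 4.3 kcal/mol, the calculation finds 4.9 kcal/mol, 0.6 kcal/mol away, inside the margin.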